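Student: When somebody quotes the barrier for ethylcyclopentadiene adding to acrylonitrile, which number do they mean?

Tutor: Let us start with the structures as drawn. The diene `CC[C:1]1=[CH:9][CH:7]=[CH:2]C1` is a five-membered ring, and its diene carbon C1 bears an ethyl group, while the other diene end, C2, bears only hydrogen. In the alkene `[CH2:6]=[CH:3]C#N` the cyano group sits on C3, and C6 is a plain methylene end. In the product `CC[C@:1]12[CH:9]=[CH:7][C@H:2](C1)[C@@H:3](C#N)[CH2:6]2` two new bonds appear: C1-C6 forms and C2-C3 forms. C9-C7 rises to a double bond, whereas C1-C9, C7-C2 and C6-C3 each drop to a single bond. The reacting atoms form a ring of six atoms at the transition state, and the arrangement is endo.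

A forecaster who saw only these structures reasoned that two sigma bonds replace two pi bonds, so the step should release a good deal of energy. It reasoned that the cyano group would make the alkene a good partner for the cyclic diene. The forecaster thought that the ring already keeps the diene near the reactive geometry, and it expected the ethyl group next to the forming bond to keep the climb from being very low.

Now an energy is needed, and with it a convention: unless something else is named, an energy here is an electronic energy at ωB97M-V/def2-TZVP on geometries from B3LYP-D3(BJ)/def2-SVP in the gas phase, and a barrier is counted from the separated molecules. For the saddle point the calculation gives a barrier in electronic energy above the separated molecules at ωB97M-V/def2-TZVP//B3LYP-D3(BJ)/def2-SVP in the gas phase that comes to 13.8 kcal/mol. On this quantity, the blind forecast of 16.0 kcal/mol for the barrier in electronic energy above the separated molecules at ωB97M-V/def2-TZVP//B3LYP-D3(BJ)/def2-SVP in the gas phase was 2.2 kcal/mol too high. Across the whole step the calculation finds a -31.6 kcal/mol reaction energy in electronic energy between the separate, relaxed molecules of the two sides at ωB97M-V/def2-TZVP//B3LYP-D3(BJ)/def2-SVP in the gas phase. The blind forecast of -31.0 kcal/mol for the reaction energy in electronic energy between the separate, relaxed molecules of the two sides at ωB97M-V/def2-TZVP//B3LYP-D3(BJ)/def2-SVP in the gas phase was 0.6 kcal/mol too high, which counts as a hit.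

The same saddle point carries other numbers too. Take the starting point of the count. The two partners form a complex, and from there the optimised structures yield a barrier in electronic energy above the complex of the two partners at ωB97M-V/def2-TZVP//B3LYP-D3(BJ)/def2-SVP in the gas phase that comes to 17.4 kcal/mol. At the level of the geometries themselves, counted from the complex of the two partners the barrier in electronic energy at B3LYP-D3(BJ)/def2-SVP in the gas phase is 5.0 kcal/mol higher than counted from the separated molecules. One caution: in a basis of this size each partner borrows the other's basis functions once the two are close, which lowers the complex and the transition state by a few kcal/mol against the separated molecules (basis-set superposition).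

Then comes the level of theory, with the geometries left as they are: with the saddle point and the minima on both sides kept as optimised at B3LYP-D3(BJ)/def2-SVP, the barrier in electronic energy above the separated molecules in the gas phase comes to 8.9 kcal/mol at B3LYP-D3(BJ)/def2-SVP, 10.3 kcal/mol at M06-2X/6-31G(d), 6.2 kcal/mol at PBE0-D3(BJ)/def2-SVP, 15.4 kcal/mol at ωB97X-D/def2-TZVP and 13.8 kcal/mol at ωB97M-V/def2-TZVP. Against the geometry's own level, going from B3LYP-D3(BJ)/def2-SVP to M06-2X/6-31G(d)//B3LYP-D3(BJ)/def2-SVP, in electronic energy in the gas phase, raises the barrier, counted from the separated molecules, by 1.5 kcal/mol. For the next functional, going from B3LYP-D3(BJ)/def2-SVP to PBE0-D3(BJ)/def2-SVP//B3LYP-D3(BJ)/def2-SVP, in electronic energy in the gas phase, lowers the barrier, counted from the separated molecules, by 2.7 kcal/mol. And for the remaining comparison, going from B3LYP-D3(BJ)/def2-SVP to ωB97X-D/def2-TZVP//B3LYP-D3(BJ)/def2-SVP, in electronic energy in the gas phase, raises the barrier, counted from the separated molecules, by 6.6 kcal/mol.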